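Which ring of atoms carries the bond changes in `Br/[CH:3]=[CH:6]/[CH:9]=[CH2:5].CN(C)C(=O)[CH:8]=[CH2:1]>>CN(C)C(=O)[C@H:8]1[CH2:5][CH:9]=[CH:6][C@@H:3](Br)[CH2:1]1`?

As drawn, from left to right, this step is a Diels-Alder reaction.

At the saddle point the reacting atoms C3, C6, C9, C5, C8 and C1 form a ring of six atoms. The arrangement there is endo, and s-cis at the carbonyl group on C8.

What does each molecule bring to that ring? The diene `[CH2:5]=[CH:9]/[CH:6]=[CH:3]/Br` has two drawn double bonds, C6-C3 and C5-C9, joined through the single bond C9-C6. Its end carbon C3 bears the bromine, its other end carbon C5 is a methylene end, and the inner carbons C6 and C9 each bear one hydrogen. The dienophile `[CH2:1]=[CH:8]C(=O)N(C)C` has one drawn carbon-carbon double bond, C8-C1. C8 bears the dimethylamide group, attached through its carbonyl carbon, and C1 is a methylene end.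

Which bonds change? C5-C8 forms between the methylene end of the diene and the substituted carbon of the dienophile. C3-C1 forms between the brominated carbon and the methylene end of the dienophile. C5-C9, C6-C3 and C8-C1 each drop to a single bond, while C9-C6 rises to a double bond.

What is new in `CN(C)C(=O)[C@H:8]1[CH2:5][CH:9]=[CH:6][C@@H:3](Br)[CH2:1]1`? It has a six-membered carbon ring, on which C3 bears the bromine and C8 the dimethylamide group, each with one hydrogen, as two stereocentres.

The two barriers are taken from the separated molecules; one level serves throughout, B3LYP-D3(BJ)/def2-SVP, for geometries and harmonic frequencies too; free energies are for ideal gases at 1 atm each, 298.15 K; in this class two molecules meet at the saddle point.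

From electronic to Gibbs free energy a barrier adds three changes: zero-point energy, thermal enthalpy, and entropy times minus the temperature.

This step has an electronic barrier of 10.4 kcal/mol; in free energy it stands at 26.5 kcal/mol: a correction of +16.1 kcal/mol.

+15.1 kcal/mol is the entropy term by itself: where two molecules moved and turned freely, one unit does so at the saddle point, and the rest has become vibration.

3,917 steps counted for the class: a median correction of +15.0 kcal/mol, four in five between +14.2 kcal/mol and +15.8 kcal/mol; this step's correction lies over that range.

With 15.0 kcal/mol added, the electronic barrier met the barrier in free energy within 0.8 kcal/mol in at least four of five counted steps; the same serves for a further step of the class.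

Checked on this step itself: 25.4 kcal/mol from the rule, 26.5 kcal/mol from the calculation, a distance of 1.1 kcal/mol, outside the margin.

How often such an estimate holds was counted on some computed cases of the class; for further cases it may hold less often.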